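I start with what the forecaster could see. It had the two structures, the list of bonds that change, the level and the medium. It had no energy, no length, no bond order. I put myself in the same seat.

The reactant is `c1ccc([C:6]#[C:7][CH2:5][O:3][CH:1]=[CH2:4])cc1`. The product is `c1ccc([C:6]([CH2:4][CH:1]=[O:3])=[C:7]=[CH2:5])cc1`. I trace the chain in the reactant: C4, C1, O3, C5, C7, C6. Six atoms in a row, a vinyl group on one side of the oxygen, a methylene and an alkyne on the other. A phenyl ring sits on C6. The aldehyde in the product carries O3 on C1. The allene runs through C6, C7 and C5. So I can read the changes off the drawings. C4-C6 forms. O3-C5 breaks. C1-O3 rises to a double bond. C5-C7 rises to a double bond. C4-C1 drops to a single bond. C7-C6 drops from a triple to a double bond. The ends of the chain meet, so the reacting atoms close a ring of six atoms at the saddle point.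

Now the forecaster's reasoning, kept brief. The forecaster pictured a single sigmatropic shift without any intermediate. It reasoned that the phenyl ring on C6 could stabilise whatever character builds at that carbon, and that this should bring the barrier a little under the usual range for ether rearrangements of this kind. The forecaster argued that turning a vinyl ether into a carbonyl group should make the step exergonic. It expected the carbon-oxygen bond to be noticeably stretched at the saddle point, while the new carbon-carbon bond should still be long. The forecaster judged that these two features would balance to a transition state of central position.

I turn to the calculation, geometry before energy. I take the new bond. The optimised saddle point has C4-C6 measuring 2.26 Å at the transition state. The forecast of 2.30 Å for C4-C6 is 0.04 Å longer than the calculated value and counts as a hit. For scale, the same pair of atoms ends as C4-C6 measuring 1.52 Å at the product end of the path.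

Next the bond to oxygen. It starts as O3-C5 measuring 1.42 Å at the reactant end of the path. At the top of the path I find O3-C5 measuring 1.88 Å at the transition state. On this length, the forecast of 1.95 Å for O3-C5 is 0.07 Å longer than the calculated value and counts as a hit.

Is this a true saddle point? It has a single imaginary frequency of 472i cm-1. What moves in that mode? Of the stretching of the two forming and breaking bonds in the imaginary mode, C4-C6 makes up 48%. Of the stretching of the two forming and breaking bonds in the imaginary mode, O3-C5 makes up 52%.

How far have the bonds come? I need a convention here: by bond order is meant the Wiberg bond order in the IAO basis, by charge the IAO charge, at B3LYP-D3(BJ)/def2-SVP. Then C4-C6 stands at 31% of its change in bond order at the transition state. And O3-C5 stands at 52% of its change in bond order. A comparison of the two is available: at the transition state, C4-C6 is less advanced than O3-C5. The other four bonds of the ring can be checked as well. I see C1-O3 with a bond order of 1.39 at the transition state and C5-C7 with a bond order of 1.42. I also see C4-C1 with a bond order of 1.51 and C7-C6 with a bond order of 2.34. Averaging over the two main bonds, the two forming and breaking bonds have made 41% of their change in bond order on average. That brings me to where the saddle point lies along the change. The blind forecast that the transition state would be central holds: this is a central transition state.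

Now the energies. The convention comes in front: the level is B3LYP-D3(BJ)/def2-TZVP//B3LYP-D3(BJ)/def2-SVP in the gas phase and the energies are given in free energy (harmonic, 1 atm), unless something else is named; a barrier is counted from the reactant at its lowest located minimum. I ask about the far side of the hill. The step ends with a reaction energy in free energy (harmonic, 1 atm) between the separate, relaxed molecules of the two sides at B3LYP-D3(BJ)/def2-TZVP//B3LYP-D3(BJ)/def2-SVP in the gas phase that comes to -19.8 kcal/mol. Does a surrounding medium touch the climb? For the polar case, going from the gas phase to the SMD (solvation model based on density) continuum model of acetonitrile at B3LYP-D3(BJ)/def2-SVP, in electronic energy, moves the barrier, counted from the reactant at its lowest located minimum, by 0.4 kcal/mol, which counts as about the same. For the other one, going from the gas phase to the SMD (solvation model based on density) continuum model of toluene at B3LYP-D3(BJ)/def2-SVP, in electronic energy, moves the barrier, counted from the reactant at its lowest located minimum, by 0.1 kcal/mol, which counts as about the same.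

That leaves the height itself. I commit to the reference setting and find a barrier in free energy (harmonic, 1 atm) above the reactant at its lowest located minimum at B3LYP-D3(BJ)/def2-TZVP//B3LYP-D3(BJ)/def2-SVP in the gas phase that comes to 27.4 kcal/mol. The blind forecast of 29.0 kcal/mol for the barrier in free energy (harmonic, 1 atm) above the reactant at its lowest located minimum at B3LYP-D3(BJ)/def2-TZVP//B3LYP-D3(BJ)/def2-SVP in the gas phase lies 1.6 kcal/mol over the calculated value and counts as a hit.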